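Read the two reactions as drawn: `C[C:4](O)=[O:2].C[CH:3]=[O:8]>>C[C@H:3]1[O:8][C@@:4](C)(O)[O:2]1` for the hydrogen member and `C[C:4](O)=[O:2].C[C:3](O)=[O:8]>>C[C:4]1(O)[O:2][C:3](C)(O)[O:8]1` for the hydroxy member. One partner is `CC(=O)O` in both, and its carbonyl carbon C4 carries a methyl and a hydroxy group. The other partner brings C3 and O8. C3 always carries a methyl group, and its remaining place holds a hydrogen in one member and a hydroxy group in the other. The varied group therefore sits directly on an atom that gains a bond.

What has to happen? C4-O8 forms and O2-C3 forms, which closes a ring of four atoms, two carbons and two oxygens in alternation. In the drawn structures C4-O2 drops to a single bond, and C3-O8 drops to a single bond.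

Which closure should cost more? The forecaster reasoned that an oxygen of one carbonyl would attack the carbon of the other. It reasoned that the ease of attack on C3 should decide the barrier. With hydrogen on C3, that carbon was expected to be exposed and strongly electrophilic. With a hydroxy group there, the forecaster argued that an oxygen lone pair would feed into the carbonyl and would make C3 a poorer target. The forecaster thought that this extra stabilization would have to be paid for on closing the ring. Repulsion among the lone pairs of the ring oxygens and the outer oxygens was expected to add to the cost.

For the energies, the level is ωB97M-V/def2-TZVP//B3LYP-D3(BJ)/def2-SVP in the gas phase and the energies are given in electronic energy, unless something else is named; a barrier is counted from the complex of the two partners. On the order of the two members, the blind forecast that the hydrogen member would have the lower barrier holds: the barrier in electronic energy above the complex of the two partners at ωB97M-V/def2-TZVP//B3LYP-D3(BJ)/def2-SVP in the gas phase for the hydroxy member, 48.6 kcal/mol, is higher than that for the hydrogen member, 42.3 kcal/mol. According to the calculation, the barrier in electronic energy above the complex of the two partners at ωB97M-V/def2-TZVP//B3LYP-D3(BJ)/def2-SVP in the gas phase of the hydroxy member lies 6.3 kcal/mol above that of the hydrogen member. On the size of the difference, the blind forecast of 6.0 kcal/mol for the gap by which the hydrogen member would lie below the other, both barriers taken in electronic energy above the complex of the two partners at ωB97M-V/def2-TZVP//B3LYP-D3(BJ)/def2-SVP in the gas phase, came out 0.3 kcal/mol too small, which counts as a hit.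

Where does each step end? The calculation finds that the reaction energy in electronic energy between the minima at the two ends of the path at ωB97M-V/def2-TZVP//B3LYP-D3(BJ)/def2-SVP in the gas phase for the hydrogen member, 13.0 kcal/mol, is lower than that for the hydroxy member, 24.0 kcal/mol.

How far have the new bonds come at the saddle point? Here by bond order is meant the Wiberg bond order in the IAO basis, at B3LYP-D3(BJ)/def2-SVP. The calculation finds that the mean share of their change in bond order that the two forming bonds have made at the transition state of the hydrogen member, 44%, and that at the transition state of the hydroxy member, 44%, are about the same, and the transition state is central in both members.

How evenly do the two bonds change? By the calculation, the synchronicity at the transition state of the hydrogen member, 0.79, is smaller than that at the transition state of the hydroxy member, 1.00, and at the transition state of the hydroxy member, C4-O8 and O2-C3 are about equally far along.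

The group stands on C3. O2-C3 is the bond to ask about at once. In the computed geometries O2-C3 at the transition state of the hydrogen member, 1.74 Å, is shorter than that bond at the transition state of the hydroxy member, 1.82 Å. For the other new bond the calculation gives that C4-O8 at the transition state of the hydroxy member, 1.82 Å, is shorter than that bond at the transition state of the hydrogen member, 1.94 Å.

Which distance at the transition state goes with the lower barrier?

In this pair the lower barrier in electronic energy above the complex of the two partners at ωB97M-V/def2-TZVP//B3LYP-D3(BJ)/def2-SVP in the gas phase goes with the shorter O2-C3 distance at the transition state.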